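`C[N:2](C)Cc1ccc(Br)cc1.[CH3:4][Br:7]`

N2 in `CN(C)Cc1ccc(Br)cc1` carries two methyl groups and a benzyl group, and the ring of that benzyl group bears a bromine para to the side chain. C4 in `[CH3:4][Br:7]` is a methyl carbon, and it carries Br7. The step as drawn is `C[N:2](C)Cc1ccc(Br)cc1.[CH3:4][Br:7]>>C[N+:2](C)(Cc1ccc(Br)cc1)[CH3:4].[Br-:7]`. The step drawn here, read from left to right, is a Menshutkin reaction (an amine with an alkyl halide). N2-C4 forms and C4-Br7 breaks, leaving the cation `C[N+](C)(C)Cc1ccc(Br)cc1` and the anion `[Br-]`. The bromine on the ring stays in place on both sides of the drawing.

The forecaster pictured N2 attacking the methyl carbon from the back side as the bromide departed. The forecaster reasoned that a methyl electrophile with a bromide leaving group would undergo a synchronous displacement. Neither bond should run clearly ahead of the other, so the two should change together. The path should run in one stage, through one saddle point and with no intermediate. The forecaster thought the para bromine would weaken N2 a little as a nucleophile. It reasoned that the effect would be small because the ring was one carbon removed from the nitrogen. It argued that the polar medium would lower the barrier. The forecaster expected a barrier typical of a tertiary amine alkylated by a methyl halide. The forecaster concluded that the transition state would sit roughly midway along the path and would be central.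

Energies along the path need a common footing: unless something else is named, an energy here is an electronic energy at B3LYP-D3(BJ)/ma-def2-SVP (with p functions on hydrogen) in a conductor-like polarizable continuum model of acetonitrile, and a barrier is counted from the complex of the two partners; the geometries were optimised in that medium too. The charges are IAO charges and the bond orders are of Wiberg's kind, in the IAO basis. The atoms to follow along the path are N2, C4 and Br7, and at 3% of the stretch of the path in which the bonds change the electronic energy at B3LYP-D3(BJ)/ma-def2-SVP (with p functions on hydrogen) in a conductor-like polarizable continuum model of acetonitrile is 1.9 kcal/mol above the complex of the two partners, with N2-C4 at 2.58 Å (bond order 0.06), C4-Br7 at 2.03 Å (0.91).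

Where does the transition state lie? The transition state lies at 36% of the stretch of the path in which the bonds change. The blind forecast that the transition state would be central does not hold: judged by how far the bond changes have come, the transition state is early. How high is that transition state? The calculation finds a barrier in electronic energy above the complex of the two partners at B3LYP-D3(BJ)/ma-def2-SVP (with p functions on hydrogen) in a conductor-like polarizable continuum model of acetonitrile that comes to 6.3 kcal/mol. Beside it stands a barrier in electronic energy above the complex of the two partners at ωB97M-V/def2-TZVP//B3LYP-D3(BJ)/ma-def2-SVP (with p functions on hydrogen) in a conductor-like polarizable continuum model of acetonitrile that comes to 11.1 kcal/mol. For the height, the blind forecast of 20.0 kcal/mol for the barrier in electronic energy above the complex of the two partners at B3LYP-D3(BJ)/ma-def2-SVP (with p functions on hydrogen) in a conductor-like polarizable continuum model of acetonitrile lies 13.7 kcal/mol over the calculated value. The blind forecast that the path would run in one stage holds: the path has a single stage.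

Do N2-C4 and C4-Br7 change together or one after the other? N2-C4 is half changed at 53% of the stretch of the path in which the bonds change, and C4-Br7 is half changed at 45% of that stretch. The sequence: the blind forecast that the two bonds would change together along the path has the numbers leaning against it: they put C4-Br7 ahead of N2-C4, though not by enough on every measure for a firm call.

Past the transition state the bonds to read are N2-C4 and C4-Br7: at 77% of the stretch of the path in which the bonds change the electronic energy at B3LYP-D3(BJ)/ma-def2-SVP (with p functions on hydrogen) in a conductor-like polarizable continuum model of acetonitrile is 8.3 kcal/mol below the complex of the two partners, with N2-C4 at 1.81 Å (bond order 0.73), C4-Br7 at 2.68 Å (0.15). The point at 77% of that stretch is not the path's end: its energy stands 20.8 kcal/mol above the minimum at the product end of the path. The calculation gives a reaction energy of -29.1 kcal/mol in electronic energy between the minima at the two ends of the path at B3LYP-D3(BJ)/ma-def2-SVP (with p functions on hydrogen) in a conductor-like polarizable continuum model of acetonitrile.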